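`[N:1]1=[CH:8][NH:10][CH:4]=[CH:3][CH:2]1[OH:6]`

Two bonds have to go: C2-C3 breaks and N10-C4 breaks. These are the two links that hold the carbons C3 and C4 in the six-membered ring of `[N:1]1=[CH:8][NH:10][CH:4]=[CH:3][CH:2]1[OH:6]`. Once both are cut, C3 and C4 leave as `C#C`, and the atoms N10, C8, N1, C2 and O6 stay behind as the open chain `[H]/[N:10]=[CH:8]/[N:1]=[CH:2]\[OH:6]`.

What else has to change in the drawn structures? C4-C3 rises to a triple bond from a double bond. In the chain the double bonds change places: C2-N1 rises to a double bond, C8-N1 drops to a single bond, and N10-C8 rises to a double bond. The hydroxyl oxygen O6 stays on C2 throughout.

What does the saddle point look like? Six of the seven labelled atoms form a ring there, and one bond that changes, C2-O6, lies outside that ring.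

How high is the barrier for cutting two ring bonds in one step, and what does the fragmentation cost between the two ends of the path? A convention comes before any energy: the level is B3LYP-D3(BJ)/def2-SVP in the gas phase and the energies are given in electronic energy, unless something else is named; a barrier is counted from the minimum at the reactant end of the path. At the geometry's own level the calculation finds a barrier in electronic energy above the minimum at the reactant end of the path at B3LYP-D3(BJ)/def2-SVP in the gas phase that comes to 74.0 kcal/mol. The products stand at a 45.1 kcal/mol reaction energy in electronic energy between the minima at the two ends of the path at B3LYP-D3(BJ)/def2-SVP in the gas phase.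

What do single points at a second level say about the same step? The result is a barrier in electronic energy above the minimum at the reactant end of the path at M06-2X/def2-TZVP//B3LYP-D3(BJ)/def2-SVP in the gas phase that comes to 76.0 kcal/mol. Set against the geometry's own level, going from B3LYP-D3(BJ)/def2-SVP to M06-2X/def2-TZVP//B3LYP-D3(BJ)/def2-SVP, in electronic energy in the gas phase, raises the barrier, counted from the minimum at the reactant end of the path, by 2.0 kcal/mol. For the fragmentation itself this level yields a 44.2 kcal/mol reaction energy in electronic energy between the minima at the two ends of the path at M06-2X/def2-TZVP//B3LYP-D3(BJ)/def2-SVP in the gas phase.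

And the third level? Here the single points return a barrier in electronic energy above the minimum at the reactant end of the path at ωB97M-V/def2-TZVP//B3LYP-D3(BJ)/def2-SVP in the gas phase that comes to 76.3 kcal/mol. The two ends of the path are separated by a 44.2 kcal/mol reaction energy in electronic energy between the minima at the two ends of the path at ωB97M-V/def2-TZVP//B3LYP-D3(BJ)/def2-SVP in the gas phase. As for the shift, going from B3LYP-D3(BJ)/def2-SVP to ωB97M-V/def2-TZVP//B3LYP-D3(BJ)/def2-SVP, in electronic energy in the gas phase, raises the barrier, counted from the minimum at the reactant end of the path, by 2.3 kcal/mol.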